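Which bonds have to be made and broken in `CC(C)C[C:3](/[CH:5]=[CH:7]\[CH:9]=[CH:1]\C)=[C:6]=O>>CC(C)C[C:3]1=[CH:5][CH:7]=[CH:9][C@@H:1](C)[C:6]1=O`? The step drawn here, read from left to right, is a six-electron ring closure of a dienylketene to a cyclohexa-2,4-dienone.

One bond has to be made, C6-C1, and none is lost outright; the rest is a rearrangement of double bonds along the chain. On the left stands an open-chain ketene: C6 is the central ketene carbon, double-bonded to oxygen on one side and to C3 on the other. C3 carries an isobutyl group and the dienyl chain, which runs C5, C7, C9, C1 with double bonds at C5-C7 and C9-C1. C1, the end of that chain, bears a methyl group and one hydrogen. On the right stands a six-membered ring of C3, C5, C7, C9, C1 and C6, and the two sides are isomers: no atom enters or leaves. C6-C1 is the new bond that closes the ring. C6-C3 drops to a single bond, and C6 is now a ketone carbon standing between C1 and C3. C3-C5 rises to a double bond, C5-C7 drops to a single bond, C7-C9 rises to a double bond and C9-C1 drops to a single bond. C1 now has four single bonds, to C6, C9, the methyl group and its hydrogen, and it is a stereocentre, drawn as one configuration.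

All energies are electronic energies in the gas phase; the two levels differ in how the energy is computed, not in the structures: the geometries are those of B3LYP-D3(BJ)/def2-SVP; each reaction energy is taken between the reactant and the product, each at its lowest located minimum. At M06-2X/def2-TZVP this step's reaction energy is -25.9 kcal/mol; at ωB97M-V/def2-TZVP it is -28.3 kcal/mol: a shift of -2.4 kcal/mol. For this class (127 counted steps), the median shift is -2.3 kcal/mol, with eight of ten between -3.1 kcal/mol and -1.8 kcal/mol; this step, one of those counted, lies inside that span. For a further step of this class, take 2.3 kcal/mol off the value at M06-2X/def2-TZVP, and the result estimates that step's reaction energy at ωB97M-V/def2-TZVP, allowing 0.8 kcal/mol (how far that span reaches from its median); the margin is on the shift between the two levels alone, not on how accurate either level is. This step by the rule: -25.9 kcal/mol less 2.3 kcal/mol comes to -28.2 kcal/mol, against -28.3 kcal/mol at ωB97M-V/def2-TZVP; the two values lie 0.1 kcal/mol apart, inside the margin.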